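Which groups sit on the reacting atoms of `FC(F)(F)[C:6]1=[C:2](c2cccc(Cl)c2)[CH2:4][C:1](=[O:8])[CH2:9]1`? The ring has five atoms. C1 is the carbonyl carbon, double-bonded to O8, and it stands between the methylene carbons C4 and C9. C4 is joined to C2, which carries the chlorophenyl group. C9 is joined to C6, which carries the trifluoromethyl group. C2 and C6 share the ring double bond.

What happens to this ring? Drawn in full, the step is `FC(F)(F)[C:6]1=[C:2](c2cccc(Cl)c2)[CH2:4][C:1](=[O:8])[CH2:9]1>>[O+:8]#[C-:1].FC(F)(F)[C:6]([C:2](c1cccc(Cl)c1)=[CH2:4])=[CH2:9]`.

As drawn, from left to right, this step is a cheletropic loss of carbon monoxide from a cyclic ketone to a diene.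

The bonds C4-C1 and C9-C1 break. C1 and O8 leave as carbon monoxide, and the remaining carbons open into a chain. C2-C6 drops to a single bond, while C4-C2 and C6-C9 each rise to a double bond.

How high should the climb be? The forecaster reasoned that two carbon-carbon sigma bonds would stretch at once while the new pi bonding would still be weak at the saddle point. It reasoned that the aryl group would help delocalize the partly formed pi system and so trim the barrier a little. The forecaster judged that the two groups on the inner diene carbons would twist the diene and cost it some conjugation. For the whole step, the forecaster expected an uphill reaction energy, since two sigma bonds and the C2-C6 pi bond would be traded for two pi bonds plus the third bond of carbon monoxide.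

So how high is the saddle point? Unless something else is named, an energy here is an electronic energy at ωB97M-V/def2-TZVP on geometries from B3LYP-D3(BJ)/def2-SVP in the gas phase, and a barrier is counted from the reactant at its lowest located minimum. For this ring opening the calculation finds a barrier in electronic energy above the reactant at its lowest located minimum at ωB97M-V/def2-TZVP//B3LYP-D3(BJ)/def2-SVP in the gas phase that comes to 56.2 kcal/mol. The blind forecast of 48.0 kcal/mol for the barrier in electronic energy above the reactant at its lowest located minimum at ωB97M-V/def2-TZVP//B3LYP-D3(BJ)/def2-SVP in the gas phase lies 8.2 kcal/mol under the calculated value.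

Is there another place to start the count? The reactant end of the path is a starting point of its own, and it carries a barrier in electronic energy above the minimum at the reactant end of the path at ωB97M-V/def2-TZVP//B3LYP-D3(BJ)/def2-SVP in the gas phase that comes to 56.1 kcal/mol.

What do other levels make of the same structures? With the saddle point and the minima on both sides kept as optimised at B3LYP-D3(BJ)/def2-SVP, the barrier in electronic energy above the reactant at its lowest located minimum in the gas phase comes to 55.2 kcal/mol at B3LYP-D3(BJ)/def2-SVP, 55.3 kcal/mol at B3LYP/6-31G(d), 51.6 kcal/mol at B3LYP-D3(BJ)/def2-TZVP, 58.6 kcal/mol at PBE0-D3(BJ)/def2-TZVP and 56.2 kcal/mol at ωB97M-V/def2-TZVP. Each swap can also be read as a move away from the level of the geometry. First, in electronic energy in the gas phase, the change from B3LYP-D3(BJ)/def2-SVP to B3LYP/6-31G(d)//B3LYP-D3(BJ)/def2-SVP moves the barrier, counted from the reactant at its lowest located minimum, by 0.1 kcal/mol, which counts as about the same. Next, in electronic energy in the gas phase, the change from B3LYP-D3(BJ)/def2-SVP to B3LYP-D3(BJ)/def2-TZVP//B3LYP-D3(BJ)/def2-SVP lowers the barrier, counted from the reactant at its lowest located minimum, by 3.7 kcal/mol. Then, in electronic energy in the gas phase, the change from B3LYP-D3(BJ)/def2-SVP to PBE0-D3(BJ)/def2-TZVP//B3LYP-D3(BJ)/def2-SVP raises the barrier, counted from the reactant at its lowest located minimum, by 3.4 kcal/mol.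

What does a continuum around the molecule do to the count? Going from the gas phase to a conductor-like polarizable continuum model of acetonitrile at B3LYP-D3(BJ)/def2-SVP, in electronic energy, raises the barrier, counted from the reactant at its lowest located minimum, by 2.0 kcal/mol. Beside it, going from the gas phase to the SMD (solvation model based on density) continuum model of acetonitrile at B3LYP-D3(BJ)/def2-SVP, in electronic energy, raises the barrier, counted from the reactant at its lowest located minimum, by 4.2 kcal/mol. Going from the gas phase to a conductor-like polarizable continuum model of toluene at B3LYP-D3(BJ)/def2-SVP, in electronic energy, raises the barrier, counted from the reactant at its lowest located minimum, by 1.2 kcal/mol. Alongside that, going from the gas phase to the SMD (solvation model based on density) continuum model of toluene at B3LYP-D3(BJ)/def2-SVP, in electronic energy, raises the barrier, counted from the reactant at its lowest located minimum, by 3.4 kcal/mol.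

Where does the step lead? The path closes with a reaction energy in electronic energy between the minima at the two ends of the path at ωB97M-V/def2-TZVP//B3LYP-D3(BJ)/def2-SVP in the gas phase that comes to 24.5 kcal/mol. It also shows a reaction energy in electronic energy between the minima at the two ends of the path at B3LYP-D3(BJ)/def2-SVP in the gas phase that comes to 30.1 kcal/mol. The step comes with a reaction energy in electronic energy between the separate, relaxed molecules of the two sides at ωB97M-V/def2-TZVP//B3LYP-D3(BJ)/def2-SVP in the gas phase that comes to 25.6 kcal/mol. The blind forecast of 15.0 kcal/mol for the reaction energy in electronic energy between the separate, relaxed molecules of the two sides at ωB97M-V/def2-TZVP//B3LYP-D3(BJ)/def2-SVP in the gas phase lies 10.6 kcal/mol under the calculated value.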